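`C/[N:1]=[C:7](C)/[CH:4]=[C:5](/C)[O:3][C:9](C)=O`

N1-C9 and O3-C9 are the bonds to make and to break in `C/[N:1]=[C:7](C)/[CH:4]=[C:5](/C)[O:3][C:9](C)=O>>C[N:1](/[C:7](C)=[CH:4]\[C:5](C)=[O:3])[C:9](C)=O`.

The step drawn here, read from left to right, is a 1,5-shift of an acyl group from oxygen to nitrogen.

What is the molecule on the left? `C/[N:1]=[C:7](C)/[CH:4]=[C:5](/C)[O:3][C:9](C)=O` is an enol ester with an imine in its chain. O3 stands on the alkene carbon C5 and carries the acetyl group through C9. N1 is the imine nitrogen, and the atoms C7, C4 and C5 lie between N1 and O3.

What is the molecule on the right? `C[C:5](=[O:3])/[CH:4]=[C:7](/C)[N:1](C)[C:9](C)=O` is a ketone and an enamide in one chain. C5 is now the ketone carbon, with O3 as its carbonyl oxygen. N1 is now an amide nitrogen, with C9 as its amide carbonyl carbon.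

Which bonds are new and which are gone? N1-C9 forms, and O3-C9 breaks. Along the chain, N1-C7 drops to a single bond and C7-C4 rises to a double bond. C4-C5 drops to a single bond, and C5-O3 rises to a double bond.

What sits at the reacting atoms? N1 bears a methyl group, and on the product side it is a tertiary amide nitrogen. C9 bears a methyl group and a carbonyl oxygen. C7 and C5 each bear a methyl group, and C4 bears a hydrogen.

Everything here is at B3LYP-D3(BJ)/def2-SVP in the gas phase, the geometries and harmonic frequencies too; for both reaction energies the reactant side's energy is taken off the product side's: a difference between the reactant and the product, each at its lowest located minimum; in this class one molecule becomes another. The electronic reaction energy of this step, -11.1 kcal/mol, becomes -10.3 kcal/mol with zero-point energy: the correction amounts to +0.8 kcal/mol. The correction is a change in zero-point energy, the energy that every vibration keeps even at absolute zero: as many molecules leave as entered, and what changes is how stiff the vibrations are. For the 14,077 computed steps of whatever class in which one molecule becomes another, the largest with 26 non-hydrogen atoms, the correction has a median of 0.0 kcal/mol, and four in five lie between -0.9 kcal/mol and +1.8 kcal/mol; where no class is known, nothing is added to the electronic reaction energy; keep a margin of 1.8 kcal/mol. Set apart as this class, 156 counted steps show a median correction of +0.8 kcal/mol, with +0.3 kcal/mol to +1.3 kcal/mol for four in five; this step's own correction lies inside that range. The reaction energy with zero-point energy of a further step of this class is estimated by its electronic reaction energy plus 0.8 kcal/mol, the margin being 0.5 kcal/mol, as far as that range reaches from the median; such a margin covers the correction alone and says nothing of how accurate either reaction energy is. Here the rule by the count of molecules leaves -11.1 kcal/mol as it stands, and the calculation gives -10.3 kcal/mol: a gap of 0.8 kcal/mol, inside that rule's margin of 1.8 kcal/mol. With the class's median, -11.1 kcal/mol plus 0.8 kcal/mol, the estimate for this step, -10.3 kcal/mol, meets the computed value to the tenth; of the two the class's rule lands nearer.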